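The step as drawn is `[CH:6]#[N+:3][CH2-:2].C/[CH:1]=[CH:5]/OC(F)(F)F>>C[C@@H:1]1[CH:6]=[N:3][CH2:2][C@H:5]1OC(F)(F)F`. In `[CH:6]#[N+:3][CH2-:2]`, C2 is a methylene end with a formal negative charge. It is bonded to N3, which carries the formal positive charge and a triple bond to C6, and C6 bears one hydrogen. In `C/[CH:1]=[CH:5]/OC(F)(F)F`, C1 and C5 are joined by a double bond. C1 carries a methyl group, and C5 carries an oxygen that bears a trifluoromethyl group. The product holds a five-membered ring with one nitrogen and a carbon-nitrogen double bond. Two bonds form, C6-C1 and C2-C5, while C1-C5 drops to a single bond and N3-C6 drops from a triple to a double bond. The step drawn here, read from left to right, is a 1,3-dipolar cycloaddition of a nitrile ylide to an alkene.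

How high is the climb to the saddle point of this step? Which number answers that question as the kind of energy changes, and from which starting point is it counted? The setting, unless another is named: electronic energy, ωB97M-V/def2-TZVP//B3LYP-D3(BJ)/def2-SVP, the gas phase, with a barrier measured from the separated molecules. The calculation gives a barrier that comes to 10.4 kcal/mol above the separated molecules, in electronic energy at ωB97M-V/def2-TZVP//B3LYP-D3(BJ)/def2-SVP in the gas phase.

Zero-point energy is the next term to enter, and the step then shows a barrier that comes to 11.9 kcal/mol above the separated molecules, in electronic energy with zero-point energy at ωB97M-V/def2-TZVP//B3LYP-D3(BJ)/def2-SVP in the gas phase. The barrier, counted from the separated molecules, rises by 1.5 kcal/mol when electronic energy with zero-point energy takes the place of electronic energy at B3LYP-D3(BJ)/def2-SVP in the gas phase. Enthalpy comes next, with a barrier that comes to 11.1 kcal/mol above the separated molecules, in enthalpy at ωB97M-V/def2-TZVP//B3LYP-D3(BJ)/def2-SVP in the gas phase. The barrier, counted from the separated molecules, moves by 0.7 kcal/mol when enthalpy takes the place of electronic energy at B3LYP-D3(BJ)/def2-SVP in the gas phase: the two values count as about the same. Free energy then places the step at a barrier that comes to 24.3 kcal/mol above the separated molecules, in free energy (harmonic, 1 atm) at ωB97M-V/def2-TZVP//B3LYP-D3(BJ)/def2-SVP in the gas phase. The barrier, counted from the separated molecules, rises by 13.9 kcal/mol when free energy (harmonic, 1 atm) takes the place of electronic energy at B3LYP-D3(BJ)/def2-SVP in the gas phase. The treatment of low modes gives a barrier that comes to 24.4 kcal/mol above the separated molecules, in free energy (low modes after Grimme, 1 atm) at ωB97M-V/def2-TZVP//B3LYP-D3(BJ)/def2-SVP in the gas phase. The standard state of a free energy for a dissolved species is the reference concentration at which that species is counted, here a fixed number of moles per litre. On that footing the harmonic treatment shows a barrier that comes to 22.4 kcal/mol above the separated molecules, in free energy (harmonic, 1 M) at ωB97M-V/def2-TZVP//B3LYP-D3(BJ)/def2-SVP in the gas phase. The low-mode treatment on the same footing shows a barrier that comes to 22.6 kcal/mol above the separated molecules, in free energy (low modes after Grimme, 1 M) at ωB97M-V/def2-TZVP//B3LYP-D3(BJ)/def2-SVP in the gas phase.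

From where is the climb counted? The two molecules also form a complex, and the count can start there. That zero gives a barrier that comes to 13.4 kcal/mol above the complex of the two partners, in electronic energy at ωB97M-V/def2-TZVP//B3LYP-D3(BJ)/def2-SVP in the gas phase. From the same zero, the low-mode treatment shows a barrier that comes to 16.0 kcal/mol above the complex of the two partners, in free energy (low modes after Grimme, 1 atm) at ωB97M-V/def2-TZVP//B3LYP-D3(BJ)/def2-SVP in the gas phase. How far apart do the two zeros lie? Counted from the complex of the two partners the barrier in electronic energy at B3LYP-D3(BJ)/def2-SVP in the gas phase is 4.4 kcal/mol higher than counted from the separated molecules. The depth of the complex is no sharp number here: in a double-zeta basis close partners borrow each other's basis functions, and that lowers both the complex and the transition state by a few kcal/mol against the separated molecules.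

Where does the step lead? The path ends with a reaction energy of -70.3 kcal/mol between the minima at the two ends of the path, in electronic energy at ωB97M-V/def2-TZVP//B3LYP-D3(BJ)/def2-SVP in the gas phase. The path also shows a reaction energy of -63.1 kcal/mol between the minima at the two ends of the path, in electronic energy at B3LYP-D3(BJ)/def2-SVP in the gas phase.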